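How high is the barrier for `C[CH2:4][CH2:3][C@@:8](C)(O)[O:5]O>>C[CH2:4][C@@:8](C)(O)[CH2:3][O:5]O`, and what does the transition state of this exchange look like?

Good question, and it helps to start where somebody with only the structures would start. On seeing the two structures, the forecaster thought of a double migration, with two groups passing each other over one carbon-carbon bond.

Let us read the drawing with that picture in mind. In the reactant, C3 is bonded to C8 and to C4, and C4 carries a methyl group, so C3 bears an ethyl group. C8 carries a methyl group, a hydroxyl group and the hydroperoxy group through O5. In the product, C4 is bonded to C8 and O5 is bonded to C3, and C3 and C8 remain joined. So C8-C4 and C3-O5 form, while C3-C4 and C8-O5 break.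

The forecaster reasoned that two sigma bonds would have to be substantially broken at once. It pictured long, weak partial bonds with poor overlap in the bridged geometry. The forecaster judged that this should cost far more electronic energy than the shift of a single group. The forecaster judged reactant and product to be of comparable stability. It concluded that the reaction should be roughly thermoneutral and that the transition state should lie near the middle of the path. It expected C3-C4 and C8-O5 to stretch beyond normal single-bond lengths and to stop short of full cleavage. The forecaster concluded with a figure for the barrier and a figure for each of those two lengths.

Now the calculation, one item at a time. Take the bond that the ethyl group leaves. The optimised structures have C3-C4 at 1.54 Å at the reactant end of the path and C3-C4 at 2.05 Å at the transition state. On this bond, the forecast of 2.05 Å for C3-C4 came out exactly right, which counts as a hit.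

Its partner on the oxygen side is the next question. The computed path has C8-O5 at 1.45 Å at the reactant end of the path and C8-O5 at 2.37 Å at the transition state. The forecast of 1.95 Å for C8-O5 came out 0.42 Å too short.

What of the two new bonds? The reacting atoms C3, C4, C8 and O5 form a ring of four atoms at the transition state. That ring holds C8-C4 at 2.23 Å and C3-O5 at 2.03 Å. For comparison, the finished bonds are C8-C4 at 1.55 Å at the product end of the path and C3-O5 at 1.41 Å.

Distances are one measure, and bond orders are another. By bond order is meant the Wiberg bond order in the IAO basis, by charge the IAO charge, at B3LYP-D3(BJ)/def2-SVP. For the two new bonds, the bond order of C8-C4 at the transition state, 0.28, and that of C3-O5, 0.29, are about the same. For the two old ones, the bond order of C3-C4 at the transition state, 0.44, is larger than that of C8-O5, 0.12. Counted as progress, C8-C4 has covered 28% of the way to its product bond order at the transition state, and C3-O5 has covered 29% of the way to its product bond order. On the breaking side, C3-C4 has covered 57% of the way to its product bond order, and C8-O5 has covered 90% of the way to its product bond order. On average the four forming and breaking bonds stand at 51% of their change in bond order, alongside a synchronicity of 0.71 at the transition state.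

Where does that leave the saddle point on the path? The blind forecast that the transition state would be central holds: this is a central transition state. The path runs in one stage. As for the sequence, along the path C8-O5 changes before C8-C4, and along the path C8-O5 changes before C3-O5.

Charges give one more view of the same atoms. At O5, the calculation sets a charge of -0.26 e on O5 at the reactant end of the path beside a charge of -0.50 e on O5 at the transition state. For C8 the pair is a charge of 0.43 e on C8 at the reactant end of the path and a charge of 0.39 e on C8 at the transition state. C3 shows a charge of -0.25 e on C3 at the reactant end of the path and a charge of -0.12 e on C3 at the transition state. C4 shows a charge of -0.23 e on C4 at the reactant end of the path and a charge of -0.31 e on C4 at the transition state.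

That leaves the energy, the question you began with. Unless something else is named, an energy here is an electronic energy at ωB97M-V/def2-TZVP on geometries from B3LYP-D3(BJ)/def2-SVP in the gas phase, and a barrier is counted from the minimum at the reactant end of the path. For the overall change the calculation gives a 7.6 kcal/mol reaction energy in electronic energy between the minima at the two ends of the path at ωB97M-V/def2-TZVP//B3LYP-D3(BJ)/def2-SVP in the gas phase. At this level, that is more uphill than the roughly thermoneutral reaction that the forecaster expected. The climb is the remaining item. The barrier in electronic energy above the minimum at the reactant end of the path in the gas phase, always with the saddle point and the minima on both sides as optimised at B3LYP-D3(BJ)/def2-SVP, comes to 94.0 kcal/mol at B3LYP-D3(BJ)/def2-SVP, 98.4 kcal/mol at M06-2X/def2-TZVP and 97.1 kcal/mol at ωB97M-V/def2-TZVP. The blind forecast of 62.0 kcal/mol for the barrier in electronic energy above the minimum at the reactant end of the path at ωB97M-V/def2-TZVP//B3LYP-D3(BJ)/def2-SVP in the gas phase came out 35.1 kcal/mol too low.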